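I begin with what the forecaster had: the drawn structures, the bonds that change, the level and the medium. It had no number from the calculation. I take the same starting point, and the step is drawn as `C=[C:6]([O:5]C)/[CH:3]=[CH:4]\N>>C=[C:6]=[CH:3][C@@H:4](N)[O:5]C`.

I read the left side. C6 carries a methylene end and O5, and O5 carries a methyl group. C6 is joined to C3, C3 is double-bonded to C4, and C4 carries the amino group. Now the right side. O5 sits on C4, next to the nitrogen, and C6 is the central carbon of an allene. I can now name the changes. C4-O5 forms and C6-O5 breaks. C3-C4 drops to a single bond and C6-C3 rises to a double bond. The reacting atoms C6, C3, C4 and O5 form a ring of four atoms at the transition state. The methoxy group has to cross that ring from one end to the other.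

Now the forecaster's reasoning. The forecaster reasoned that a shift through such a four-membered array would be orbitally disfavoured. It expected the amino group on C4 to soften that penalty. The forecaster pictured a tight polarized structure with positive character spread onto nitrogen and negative charge on the departing oxygen. It expected a barrier under that of a purely forbidden shift, and it expected both carbon-oxygen distances to be fairly long. The forecaster reasoned that the product would give up the conjugation of the reactant for a cumulated allene. It expected an uphill step, so the saddle point should lie toward the product side. The forecaster judged the transition state to be late. It expected the forming C4-O5 to be shorter than the breaking C6-O5.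

I leave the forecast here and go to the height. Barriers are counted from the minimum at the reactant end of the path; unless something else is named they are given in electronic energy, in the gas phase, at M06-2X/def2-TZVP//B3LYP-D3(BJ)/def2-SVP. The calculation gives a 79.2 kcal/mol barrier in electronic energy above the minimum at the reactant end of the path at M06-2X/def2-TZVP//B3LYP-D3(BJ)/def2-SVP in the gas phase. The blind forecast of 35.0 kcal/mol for the barrier in electronic energy above the minimum at the reactant end of the path at M06-2X/def2-TZVP//B3LYP-D3(BJ)/def2-SVP in the gas phase came out 44.2 kcal/mol too low. For the whole step I note a 17.4 kcal/mol reaction energy in electronic energy between the minima at the two ends of the path at M06-2X/def2-TZVP//B3LYP-D3(BJ)/def2-SVP in the gas phase.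

Next I take the geometry, one bond at a time. I start with the bond that breaks. The optimised structures have C6-O5 at 1.39 Å at the reactant end of the path, and then C6-O5 at 1.92 Å at the transition state. The forecast of 2.10 Å for C6-O5 came out 0.18 Å too long. Now the bond that forms, where I read C4-O5 at 1.42 Å at the product end of the path and C4-O5 at 2.02 Å at the transition state. The forecast of 2.00 Å for C4-O5 came out 0.02 Å too short, which counts as a hit. I put the two side by side: C4-O5 at the transition state, 2.02 Å, is longer than C6-O5, 1.92 Å. The forecast that the forming bond would be shorter than the breaking bond does not hold.

Lengths alone leave one question open. How far has each bond come? By bond order is meant the Wiberg bond order in the IAO basis, by charge the IAO charge, at B3LYP-D3(BJ)/def2-SVP. The saddle point shows a bond order of 0.38 for C4-O5 at the transition state and a bond order of 0.42 for C6-O5. In the backbone I find a bond order of 1.14 for C3-C4 and a bond order of 1.54 for C6-C3. I turn these into progress: C4-O5 has made 40% of its change in bond order, and C6-O5 has made 57% of its change in bond order. The computed structure has a synchronicity of 0.83 at the transition state. Along the path the bonds change in one stage. One last number settles the position of the saddle point. On average the two forming and breaking bonds stand at 49% of their change in bond order at the transition state. The blind forecast that the transition state would be late does not hold: the saddle point is central.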